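The reactant `C[C:3](=[CH2:5])/[CH:8]=[CH:2]/C` is an open chain of four reacting carbons, C5, C3, C8 and C2. C5 is an unsubstituted methylene end, C3 bears a methyl group, C8 carries one hydrogen, and C2 carries a hydrogen and a methyl group. In the product `C[C:3]1=[CH:8][C@@H:2](C)[CH2:5]1` the two chain termini are bonded, so a four-membered ring closes. C2-C5 forms, C3-C5 drops to a single bond, C8-C2 drops to a single bond, and C3-C8 rises to a double bond.

The forecaster reasoned that the opening of such a ring has a familiar cost and that the energy difference of the two sides would come on top of it. It reasoned that the reactant would be the extended diene, so the twist about the central bond should be part of the barrier. The methyl group on C3 was expected to trim that cost slightly. The methyl group on C2 was expected to turn outward and to add no penalty. For the new bond, the forecaster argued that it should remain long at the saddle point in a closure of this kind.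

The RGD1 data set reports no path followed from this saddle point at a DFT level; it assigned the saddle point to this reaction with a trained classifier. The saddle point and the energies are the set's: electronic energies at B3LYP-D3/TZVP in the gas phase, each side as the set optimised it. Ours, at B3LYP-D3(BJ)/def2-SVP on the set's geometries, are the bond orders (Wiberg, IAO basis) and the IAO charges.

The optimised saddle point has C2-C5 measuring 2.16 Å at the transition state. On this distance: the forecast of 2.13 Å for C2-C5 is 0.03 Å shorter than the calculated value and counts as a hit. How far has the new bond come there? In bond-order terms, C2-C5 stands at 59% of its change in bond order, and this is a central transition state. The three remaining ring bonds appear as C3-C5 with a bond order of 1.33 at the transition state, C3-C8 with a bond order of 1.56 and C8-C2 with a bond order of 1.33. How high is the climb? The calculation finds a barrier above the reactant that comes to 46.3 kcal/mol. The blind forecast of 44.0 kcal/mol for the barrier lies 2.3 kcal/mol under the calculated value. Comparing the two sides yields a reaction energy that comes to 13.7 kcal/mol. The ring opening, read as the back reaction, has a reverse barrier of 32.6 kcal/mol above the product.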